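`CCO[C:1]1=[CH:2][C@@H:3]2O[C@H:6]1[CH:4]=[CH:5]2>>CCO[C:1]#[CH:2].o1[cH:3][cH:5][cH:4][cH:6]1`

`Fc1cc(F)cc([C:1]2=[CH:2][C@@H:3]3O[C@H:6]2[CH:4]=[CH:5]3)c1>>Fc1cc(F)cc([C:1]#[CH:2])c1.o1[cH:3][cH:5][cH:4][cH:6]1`

One class holds both reactions shown: taken from left to right as drawn, either one is a retro-Diels-Alder loss of an alkyne from a 7-oxanorbornadiene to a furan.

Same in both: the bicyclic core, six carbons C1 to C6 in one six-membered ring, with an oxygen bridging C3 and C6. Each left-hand side is one molecule, this core with a group on C1 and a hydrogen on C2. Each right-hand side is two molecules, a terminal alkyne and furan. The furan is the identical molecule for the ethoxy member and the 3,5-difluorophenyl member: its ring is the bridging oxygen plus C3, C5, C4 and C6. The alkyne holds C1 and C2.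

Bond changes, the same for both members: C3-C2 and C6-C1 are gone, and with those two bonds broken the one molecule is two. No bond joins atoms that were unbonded on the left. C1-C2 is drawn double on the left and triple on the right. C3-C5 and C4-C6, single on the left, are double bonds in a Kekulé drawing of the furan, and there C5-C4 drops to a single bond.

The one changed thing is the group on C1. In the ethoxy member, the ethoxy oxygen is bonded directly to C1. In the 3,5-difluorophenyl member, a ring carbon of the aryl group is bonded to C1, and neither fluorine is on an atom whose bonds change. On the right-hand side the group is still on C1, now an alkyne carbon, and the furan carries none of it.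

The same structures, those optimised at B3LYP-D3(BJ)/def2-SVP, are used at both levels; only the level changes; the reaction energies stay electronic and in the gas phase; a reaction energy is, for both members, the difference between the separate, relaxed molecules of the two sides, left-hand side subtracted from right-hand side; which member has the lower, that is the more negative, reaction energy is said only for differences above 1.0 kcal/mol.

The ethoxy member's reaction energy at B3LYP-D3(BJ)/def2-SVP amounts to 20.2 kcal/mol, the 3,5-difluorophenyl member's to 13.0 kcal/mol, so that the 3,5-difluorophenyl member lies 7.2 kcal/mol lower.

At ωB97M-V/def2-TZVP, 23.3 kcal/mol is computed as the reaction energy of the ethoxy member, 14.9 kcal/mol as that of the 3,5-difluorophenyl member; the difference comes to 8.4 kcal/mol, and the lower value belongs to the 3,5-difluorophenyl member.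

Run the 3,5-difluorophenyl member's reaction forwards and the ethoxy member's backwards, on paper: the energy of that exchange is the 3,5-difluorophenyl member's reaction energy less the ethoxy member's.

Putting ωB97M-V/def2-TZVP in place of B3LYP-D3(BJ)/def2-SVP shifts the ethoxy member's reaction energy by +3.1 kcal/mol and the 3,5-difluorophenyl member's by +1.9 kcal/mol; the difference reads -7.2 kcal/mol at B3LYP-D3(BJ)/def2-SVP and -8.4 kcal/mol at ωB97M-V/def2-TZVP and so changes by 1.2 kcal/mol.

In this class, where 202 pairs of 157 reactions are counted, by size, reaction energies shift by 1.8 kcal/mol in the median and differences change by 0.4 kcal/mol; eight in ten differences change by no more than 1.2 kcal/mol; a lower member can be named at B3LYP-D3(BJ)/def2-SVP in 108 pairs: at ωB97M-V/def2-TZVP the same member is lower in 98, the other in none, and the call is too close in 10; the pairs counted for the class include this pair.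

If a further pair from the class is to be judged, no correction is applied: the difference at B3LYP-D3(BJ)/def2-SVP is taken over at ωB97M-V/def2-TZVP, and eight times out of ten that misses by 1.2 kcal/mol or less; the ranking is kept in 98 of 108 ranked pairs; a difference changes by 0.4 kcal/mol in the median, a reaction energy on its own shifts by 1.8 kcal/mol: at least twice as much; whether either level is right in itself, these counts do not say.

Carried over unchanged, this pair's difference would be off by 1.2 kcal/mol, within the 1.2 kcal/mol allowed; at B3LYP-D3(BJ)/def2-SVP as at ωB97M-V/def2-TZVP, the lower reaction energy belongs to the 3,5-difluorophenyl member.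

How often such an estimate holds was counted on some computed cases of the class; for further cases it may hold less often.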